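`CC[S:4]([CH2:5][CH3:6])=[N:9]S(=O)(=O)c1ccc(F)cc1`

The sulfur S4 carries two ethyl groups, and the nitrogen N9 carries an arylsulfonyl group whose ring has a fluorine para to the sulfonyl sulfur: `CC[S:4]([CH2:5][CH3:6])=[N:9]S(=O)(=O)c1ccc(F)cc1>>[CH2:6]=[CH2:5].CC[S:4][NH:9]S(=O)(=O)c1ccc(F)cc1`. The step drawn here, read from left to right, is a syn elimination of a sulfilimine over five centres, the nitrogen taking the beta hydrogen, giving an alkene and a sulfenamide.

The left side holds one molecule, the sulfilimine. One of its ethyl groups is the reacting arm: C5 is the methylene carbon bonded to S4, and C6 is the methyl carbon at the end of that arm, the beta carbon as counted from S4. H6 is one of the three hydrogens on C6. N9 bears no hydrogen in the sulfilimine. S4 has three neighbours on this side: C5, N9 and the methylene carbon of the other ethyl group.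

The right side holds two molecules. One is ethene, made of C5 and C6 with two hydrogens on each: the reacting ethyl arm minus H6. The other is the sulfenamide, in which S4 has two neighbours, N9 and the remaining ethyl group, and N9 bears the former H6. Every atom of the left side reappears on the right, and no outside reagent is drawn.

One bond is new on the product side: H6-N9 forms. Two are gone: H6-C6 breaks and C5-S4 breaks. Between the two carbons of the arm, C6-C5 rises to a double bond. The sulfur-nitrogen bond is drawn double on the left and single on the right.

The level is B3LYP-D3(BJ)/def2-SVP in the gas phase, for geometries and harmonic frequencies too; the class is one in which one molecule becomes two; both reaction energies are differences between the separate, relaxed molecules of the two sides, product side less reactant side. The correction of this step is -2.7 kcal/mol: its reaction energy is 1.5 kcal/mol in electronic energy and -1.2 kcal/mol with zero-point energy. The correction is a change in zero-point energy, the energy that every vibration keeps even at absolute zero: one molecule ends as two, so some vibrations have turned into free motion, and the product side holds less zero-point energy. Over 8,900 computed steps of every class in which one molecule becomes two (up to 27 non-hydrogen atoms), the median of the corrections is -3.7 kcal/mol and four in five fall between -5.0 kcal/mol and -2.4 kcal/mol; where no class is known, the rule by the count of molecules serves: take 3.7 kcal/mol off the electronic reaction energy and keep a margin of 1.3 kcal/mol. Within the class, over 95 counted steps, the correction has its median at -2.6 kcal/mol; -3.0 kcal/mol to -2.3 kcal/mol holds four of five; this step's own correction lies inside that range. On a further step of the class the estimate of the reaction energy with zero-point energy is its electronic reaction energy less 2.6 kcal/mol, with a margin of 0.4 kcal/mol (how far that range reaches from its median: at least four in five of the counted steps stay within that margin); the margins told here describe the correction's spread, not the reaction energy's accuracy. For this step the estimate by the count of molecules is -2.2 kcal/mol, the computed value -1.2 kcal/mol: 1.0 kcal/mol away, inside the count's margin of 1.3 kcal/mol. The class's rule on this step: 1.5 kcal/mol less 2.6 kcal/mol gives -1.1 kcal/mol, which lies 0.1 kcal/mol from the computed -1.2 kcal/mol, inside the class's margin of 0.4 kcal/mol; on this step the class's rule is the closer of the two. On the same geometries the more reliable ωB97M-V/def2-TZVP gives this step an electronic reaction energy of +7.3 kcal/mol. With zero-point energy that makes +4.6 kcal/mol, which is uphill, not downhill.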